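The forecaster pictured a cycloaddition in which a three-atom unit adds across a carbon-carbon double bond and closes a ring in a single event. The reaction is `Br[C:4]#[N+:7][O-:2].C[C:5](C)=[CH:3]C=O>>C[C:5]1(C)[O:2][N:7]=[C:4](Br)[C@H:3]1C=O`. As drawn, C4-C3 forms and O2-C5 forms, and the product carries a five-membered ring that holds an oxygen, a nitrogen and three carbons. C4 bears the bromine, C3 bears the aldehyde group, and C5 bears two methyl groups. For the names used below, partner A is `[O-:2][N+:7]#[C:4]Br`, which bears O2, C4 and N7, and partner B is `C[C:5](C)=[CH:3]C=O`, which bears C3 and C5.

The forecaster reasoned that the aldehyde group would draw electron density out of the double bond and would make C3 the carbon suited to meet the carbon end of the three-atom unit. It reasoned that the two methyl groups would leave C5 the richer and more encumbered carbon, so that the oxygen end would go there, but it was mistaken to call C5 the richer, since the β carbon of an enal is the electron-poor end of the double bond. The forecaster expected the carbon-carbon contact to be the tighter of the two at the saddle point, since it judged those two atoms the better electronic pair. The carbon-oxygen contact was expected to stay longer, partly for reasons of space around C5. On the energy, the forecaster thought that additions of this kind should be easy and that the conjugated aldehyde should help. It expected the trisubstituted double bond and the lost conjugation of the enal to cost something in return. The forecaster concluded that the saddle point should lie closer to the separated molecules than to the ring.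

The geometry comes before any energy. In the optimised saddle point the reacting atoms form a ring of five atoms, with the aldehyde's carbonyl group s-cis to the reacting double bond, and the path runs in one stage. The carbon-carbon contact is found as C4-C3 at 2.31 Å at the transition state, against C4-C3 at 1.50 Å at the product end of the path. On this distance, the blind forecast of 2.18 Å for C4-C3 at the transition state was 0.13 Å too short, which counts as a hit. The other contact appears as O2-C5 at 2.30 Å, and the finished ring has O2-C5 at 1.47 Å at the product end of the path. The blind forecast of 2.50 Å for O2-C5 at the transition state was 0.20 Å too long.

How much bonding do these distances carry? For the analysis, the charges are IAO charges and the bond orders are of Wiberg's kind, in the IAO basis, at B3LYP-D3(BJ)/def2-SVP. By that count, the bond order of C4-C3 at the transition state, 0.24, and that of O2-C5, 0.21, are about the same. Expressed as progress, on average the two forming bonds stand at 24% of their change in bond order at the transition state, and the calculation assigns a synchronicity of 0.98 at the transition state. Within the two partners the saddle point shows a bond order of 2.08 for C4-N7 at the transition state, a bond order of 1.50 for C3-C5 and a bond order of 1.40 for O2-N7. As to where the saddle point lies along the path, the blind forecast that the transition state would be early holds: the transition state is early.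

The energies need a convention: what follows is enthalpy at ωB97M-V/def2-TZVP on geometries from B3LYP-D3(BJ)/def2-SVP in the gas phase wherever nothing else is named, with each barrier counted from the separated molecules. Ring closure comes with a reaction energy of -53.7 kcal/mol in enthalpy between the separate, relaxed molecules of the two sides at ωB97M-V/def2-TZVP//B3LYP-D3(BJ)/def2-SVP in the gas phase. A split of the climb into parts is available at the level of the geometry: the 15.7 kcal/mol of electronic energy to distort partner A, the 4.6 kcal/mol of electronic energy to distort partner B and the electronic interaction energy of -14.8 kcal/mol between them add up to the barrier of 5.5 kcal/mol in electronic energy above the separated molecules at B3LYP-D3(BJ)/def2-SVP in the gas phase. The height of the saddle point itself is obtained as a barrier of 9.5 kcal/mol in enthalpy above the separated molecules at ωB97M-V/def2-TZVP//B3LYP-D3(BJ)/def2-SVP in the gas phase. Regarding that height, the blind forecast of 13.5 kcal/mol for the barrier in enthalpy above the separated molecules at ωB97M-V/def2-TZVP//B3LYP-D3(BJ)/def2-SVP in the gas phase was 4.0 kcal/mol too high.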